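In `CO[C:6]1=[C:1](C2OCCO2)[CH2:4][N:7]=[N:9][CH2:8]1` a methoxy group sits on C6 and a dioxolanyl group on C1, the two carbons of the ring double bond. The methylene carbons C4 and C8 stand next to these carbons, and each carries one nitrogen of the N7-N9 double bond. The step as drawn is `CO[C:6]1=[C:1](C2OCCO2)[CH2:4][N:7]=[N:9][CH2:8]1>>CO[C:6]([C:1](C1OCCO1)=[CH2:4])=[CH2:8].[N:7]#[N:9]`. As drawn, from left to right, this step is a retro-Diels-Alder loss of dinitrogen from a 3,6-dihydropyridazine to a diene. C4-N7 and C8-N9 break, C4-C1 and C6-C8 rise to double bonds, C1-C6 drops to a single bond, and N9-N7 rises to a triple bond.

The forecaster pictured a flexible ring that would let C4 and C8 leave the nitrogens in one transition state. It reasoned that the forming triple bond and the tiny leaving fragment would ease the loss of dinitrogen. It expected the methoxy oxygen to stabilise the forming C6-C8 double bond. It also expected a clearly negative reaction energy from the bond balance, with two carbon-nitrogen single bonds traded for a conjugated diene and a nitrogen triple bond.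

How high is the saddle point? Energies are given in electronic energy at ωB97M-V/def2-TZVP//B3LYP-D3(BJ)/def2-SVP in the gas phase, unless something else is named, and a barrier is counted from the reactant at its lowest located minimum. The calculation places the step at a 13.5 kcal/mol barrier in electronic energy above the reactant at its lowest located minimum at ωB97M-V/def2-TZVP//B3LYP-D3(BJ)/def2-SVP in the gas phase. The blind forecast of 27.0 kcal/mol for the barrier in electronic energy above the reactant at its lowest located minimum at ωB97M-V/def2-TZVP//B3LYP-D3(BJ)/def2-SVP in the gas phase was 13.5 kcal/mol too high.

This figure is one of several for the same saddle point. Zero-point energy is the vibrational energy that every molecule retains even in its lowest state. With that term included, the step stands at an 11.8 kcal/mol barrier in electronic energy with zero-point energy above the reactant at its lowest located minimum at ωB97M-V/def2-TZVP//B3LYP-D3(BJ)/def2-SVP in the gas phase. Enthalpy comes next, with an 11.8 kcal/mol barrier in enthalpy above the reactant at its lowest located minimum at ωB97M-V/def2-TZVP//B3LYP-D3(BJ)/def2-SVP in the gas phase. Free energy follows, as a 12.0 kcal/mol barrier in free energy (harmonic, 1 atm) above the reactant at its lowest located minimum at ωB97M-V/def2-TZVP//B3LYP-D3(BJ)/def2-SVP in the gas phase. The choice of standard state brings a 12.0 kcal/mol barrier in free energy (harmonic, 1 M) above the reactant at its lowest located minimum at ωB97M-V/def2-TZVP//B3LYP-D3(BJ)/def2-SVP in the gas phase. The series closes with the treatment of the low modes, at a 12.0 kcal/mol barrier in free energy (low modes after Grimme, 1 M) above the reactant at its lowest located minimum at ωB97M-V/def2-TZVP//B3LYP-D3(BJ)/def2-SVP in the gas phase.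

The functional and basis set can be exchanged while the structures stay in place. Keeping the structures of the saddle point and of the minima on both sides as B3LYP-D3(BJ)/def2-SVP gave them, the barrier in electronic energy above the reactant at its lowest located minimum in the gas phase is 10.2 kcal/mol at B3LYP-D3(BJ)/def2-SVP, 13.2 kcal/mol at M06-2X/6-31G(d), 12.9 kcal/mol at PBE0-D3(BJ)/def2-TZVP, 14.4 kcal/mol at ωB97X-D/6-311+G(d,p) and 13.5 kcal/mol at ωB97M-V/def2-TZVP.

Continuum solvent comes at the end of the series. For toluene, going from the gas phase to the SMD (solvation model based on density) continuum model of toluene at B3LYP-D3(BJ)/def2-SVP, in electronic energy, raises the barrier, counted from the reactant at its lowest located minimum, by 1.6 kcal/mol. For acetonitrile, going from the gas phase to the SMD (solvation model based on density) continuum model of acetonitrile at B3LYP-D3(BJ)/def2-SVP, in electronic energy, raises the barrier, counted from the reactant at its lowest located minimum, by 2.7 kcal/mol.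

The step leads on to the diene `C=C(OC)C(=C)C1OCCO1` and dinitrogen. The path closes with a reaction energy of -40.6 kcal/mol in electronic energy between the minima at the two ends of the path at ωB97M-V/def2-TZVP//B3LYP-D3(BJ)/def2-SVP in the gas phase. The products apart show a reaction energy of -39.1 kcal/mol in electronic energy between the separate, relaxed molecules of the two sides at ωB97M-V/def2-TZVP//B3LYP-D3(BJ)/def2-SVP in the gas phase. The blind forecast of -46.0 kcal/mol for the reaction energy in electronic energy between the separate, relaxed molecules of the two sides at ωB97M-V/def2-TZVP//B3LYP-D3(BJ)/def2-SVP in the gas phase was 6.9 kcal/mol too low.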